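`CO[C:4]1=[C:1](OC)[C@H:9](C2CC2)[C:6]1=O`

Study notes, for later. Two methoxy groups, a cyclopropyl group and a ketone oxygen sit on a four-membered ring. Go round the ring by label. C4 carries one methoxy group and C1 the other, and these two carbons share the ring's double bond. C9 stands next to C1 and carries a hydrogen and the cyclopropyl group. C6 is the carbonyl carbon, and it closes the ring through its bonds to C4 and C9. C9 is the stereocentre drawn on the left. The reaction as drawn: `CO[C:4]1=[C:1](OC)[C@H:9](C2CC2)[C:6]1=O>>CO[C:4](/[C:1](OC)=[CH:9]/C1CC1)=[C:6]=O`.

The step drawn here, read from left to right, is an electrocyclic ring opening of a cyclobutenone to a vinylketene.

Reading across the arrow, C6-C9 breaks, and the ring is gone on the right. C6 keeps its oxygen, and C6-C4 rises to a double bond, so C6 is drawn with two double bonds. C1-C9 rises to a double bond. C4-C1 drops to a single bond. Each methoxy group stays on its carbon, and the hydrogen and the cyclopropyl group stay on C9. The cyclopropyl group is drawn intact on both sides.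

Two conventions for the numbers. Unless the sentence names something else, read every energy as electronic energy at B3LYP-D3(BJ)/def2-SVP in the gas phase and every barrier as measured from the minimum at the reactant end of the path. By bond order is meant the Wiberg bond order in the IAO basis.

The bond to watch is C6-C9. The point at 3% of the stretch of the path in which the bonds change has an electronic energy at B3LYP-D3(BJ)/def2-SVP in the gas phase of 10.8 kcal/mol above the minimum at the reactant end of the path, with 1.64 Å for C6-C9 (bond order 0.84).

Where does the transition state lie? The transition state comes at 51% of the stretch of the path in which the bonds change.

How high does it stand? The calculation gives a barrier of 25.3 kcal/mol above the minimum at the reactant end of the path, in electronic energy at B3LYP-D3(BJ)/def2-SVP in the gas phase. Beside it stands a barrier of 29.8 kcal/mol above the minimum at the reactant end of the path, in electronic energy at ωB97M-V/def2-TZVP//B3LYP-D3(BJ)/def2-SVP in the gas phase.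

Is this transition state early or late? Early or late is judged here by the bond order: the breaking bond has come 65% of its way at the transition state (early under 40%, late over 60%), which makes it late; the place on the way, in per cent of the stretch, is a second measure.

At what place in the stretch is C6-C9 half changed? C6-C9 is half changed at 44% of the stretch of the path in which the bonds change. Along the path the bonds change in one stage.

What length and bond order does C6-C9 have at the transition state? The point at 51% of the stretch of the path in which the bonds change has an electronic energy at B3LYP-D3(BJ)/def2-SVP in the gas phase of 25.3 kcal/mol above the minimum at the reactant end of the path, with 2.23 Å for C6-C9 (bond order 0.35).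

Now the same bond, C6-C9, towards the close of the stretch. The point at 99% of that stretch has an energy of 19.3 kcal/mol, with 2.69 Å for C6-C9 (bond order 0.10). From the point at 99% of that stretch the energy has 3.2 kcal/mol yet to fall to the minimum at the product end of the path. The step as a whole carries a reaction energy that comes to 16.1 kcal/mol between the minima at the two ends of the path, in electronic energy at B3LYP-D3(BJ)/def2-SVP in the gas phase.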